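In `COc1cccc(-c2ccc[c:9]([N+:8]#[C-:5])c2)c1>>COc1cccc(-c2ccc[c:9]([C:5]#[N:8])c2)c1`, the bond C9-C5 has to form and the bond C9-N8 has to break. The step drawn here, read from left to right, is a rearrangement of an isocyanide to a nitrile.

The reactant `[C-:5]#[N+:8][c:9]1cccc(-c2cccc(OC)c2)c1` is a biphenyl with one substituent on each of its two benzene rings. One ring carries a methoxy group, attached at a carbon meta to the carbon of the bond between the rings. The other ring carries the isocyano group at C9, and C9 likewise stands meta to the carbon of the bond between the rings. All remaining ring positions bear hydrogen. The group is attached through nitrogen: C9 is bonded to N8, N8 is joined to C5 by a triple bond, and C5 is the terminal atom of the chain, with no hydrogen and no further substituent. As drawn, N8 has a formal positive charge and C5 a formal negative charge on the neighbouring atom, and the molecule as a whole is neutral.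

Three atoms take part in the change: the ring carbon C9, N8 and C5. The drawing holds a single molecule on each side, with no other reagent, and both structures contain the same atoms. A triple bond joins N8 and C5 on both sides. The methoxy group, the ring that bears it and the bond between the rings are drawn unchanged.

In the product `COc1cccc(-c2ccc[c:9]([C:5]#[N:8])c2)c1`, the new bond C9-C5 joins the ring carbon to the carbon of the cyano group: C9 now bears C5, C5 bears C9 and N8, and N8 is the terminal atom, bonded to C5 alone. Neither atom carries a formal charge as drawn.

Counted from the reactant at its lowest located minimum; in this class one molecule passes through the saddle point; all at B3LYP-D3(BJ)/def2-SVP in the gas phase, the geometries and harmonic frequencies too. The energy that vibrations keep at absolute zero, the zero-point energy, differs between starting point and saddle point: that difference is added. This reaction's barrier: 42.1 kcal/mol in electronic energy, 40.5 kcal/mol with zero-point energy; the correction is -1.6 kcal/mol. Four in five of 192 counted reactions of the class show a correction from -1.8 kcal/mol to -1.6 kcal/mol, median -1.6 kcal/mol. What to try on a further reaction of the class: take off 1.6 kcal/mol, allow a margin of 0.2 kcal/mol; at least four cases in five stayed inside that. Here: 40.5 kcal/mol with the median correction, 40.5 kcal/mol by the calculation: 0.0 kcal/mol apart, inside the margin.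

How often such an estimate holds was counted on some computed cases of the class; for further cases it may hold less often.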